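Bonds to make in `CCOC(=O)[C:5]#[N+:2][S-:4].C1CC[C:1](=[O:8])C1>>CCOC(=O)[C:5]1=[N:2][S:4][O:8][C:1]12CCCC2`: C5-C1 and S4-O8, and as drawn none breaks outright. The step drawn here, read from left to right, is a 1,3-dipolar cycloaddition of a nitrile sulfide to a carbonyl group. This way round is one of two ways in which these two partners could add; calculation alone does not settle which way such partners take in an experiment. The nitrile sulfide `CCOC(=O)[C:5]#[N+:2][S-:4]` is a three-atom chain: C5 triple-bonded to N2, and N2 single-bonded to S4, with the formal positive charge on N2 and the formal negative charge on the terminal S4. C5 carries the ethyl ester group, joined through the ester's carbonyl carbon. The ketone `[O:8]=[C:1]1CCCC1` is cyclopentanone: C1 is a member of the five-membered carbocycle, flanked by two methylene groups, and double-bonded to O8. C5-N2 goes from triple to double as drawn, and C1-O8 drops to a single bond. The product `CCOC(=O)[C:5]1=[N:2][S:4][O:8][C:1]12CCCC2` has a new five-membered ring of C1, C5, N2, S4 and O8, with both formal charges gone. C1 is now a spiro centre bearing O8 and C5 beside its two methylene neighbours, and S4 now bears N2 and O8. Gas phase, electronic energies, barriers from the separated molecules; the geometries come from B3LYP-D3(BJ)/def2-SVP. From B3LYP/def2-SVP to B3LYP-D3(BJ)/def2-SVP this step's barrier goes from 28.2 kcal/mol to 18.1 kcal/mol: by -10.1 kcal/mol. Computed alike, 52 steps of its class show a median move of -7.7 kcal/mol; the middle eight tenths reach from -9.1 kcal/mol to -6.0 kcal/mol: this step lies under the lower end of that span. What to allow for on a next step of this class computed alike: 1.7 kcal/mol around the barrier at B3LYP/def2-SVP with the class's median added, as in eight of ten or more of these steps. If nothing is added, this step's barrier at B3LYP/def2-SVP is 10.1 kcal/mol off the one at B3LYP-D3(BJ)/def2-SVP; the sum comes to 20.5 kcal/mol with the median, 2.4 kcal/mol away: outside the allowance. The 52 steps counted do not include this step.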